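The bonds to name stand in `COC[C@H:2]1[CH:4]=[CH:5][CH2:8][S:7]1(=O)=O>>COC/[CH:2]=[CH:4]\[CH:5]=[CH2:8].O=[S:7]=O`: C2-S7 and C8-S7 break, C2-C4 rises to a double bond, C5-C8 rises to a double bond, and C4-C5 drops to a single bond.

The step drawn here, read from left to right, is a cheletropic loss of sulfur dioxide from a 3-sulfolene to a diene.

What do you have on the left? One molecule, with a five-membered ring of four carbons and one sulfur, in the order C2, C4, C5, C8, S7. Walk round it with me. S7 carries two oxygens, each drawn with a double bond, and it is held in the ring by its bonds to C2 and C8. Those two carbons are the neighbours of sulfur in the ring, and they differ. C8 is a plain methylene. C2 bears one hydrogen and a methoxymethyl group, and it is the one stereocentre in the drawing. Between them lies the one carbon-carbon double bond of the ring, C4-C5, with one hydrogen on each of its atoms.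

Which atoms does the step touch? All five of the ring: each of them stands in a bond that changes. And the rest? The methoxymethyl group stands outside those changes, and the two oxygens stay on S7.

What do you hold on the right? Two molecules. One is sulfur dioxide, which is S7 with its two oxygens and no carbon partner left. The other is an open chain with a new pair of double bonds, C2-C4 and C5-C8, joined through the single bond C4-C5. C8 is now a terminal methylene. C2 keeps its hydrogen and its methoxymethyl group, and as drawn that group and C5 stand on the same side of C2-C4.

On geometries from B3LYP-D3(BJ)/def2-SVP throughout: electronic energies in the gas phase, with barriers from the reactant at its lowest located minimum. This step's barrier is 23.6 kcal/mol at B3LYP-D3(BJ)/def2-SVP and 29.0 kcal/mol at B3LYP-D3(BJ)/def2-TZVP: it moves by +5.4 kcal/mol. For that change the class's median is +5.2 kcal/mol over 477 steps computed alike; eight of ten lie between +3.7 kcal/mol and +6.3 kcal/mol; this step lies inside that span. A next step of this class computed alike: its barrier at B3LYP-D3(BJ)/def2-SVP plus the class's median, give or take 1.5 kcal/mol, is what to expect at B3LYP-D3(BJ)/def2-TZVP: it held in eight of ten or more of these steps. This step's own sum, 28.8 kcal/mol, misses its barrier at B3LYP-D3(BJ)/def2-TZVP by 0.2 kcal/mol: within the allowance. On the same geometries the more reliable ωB97M-V/def2-TZVP gives this step a barrier of 39.3 kcal/mol.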